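Bonds to make and break in `O=[C:4]1[CH:1]=[C:9](OC(F)(F)F)[C@H:8]1F>>O=[C:4]=[CH:1]/[C:9](OC(F)(F)F)=[CH:8]\F`: nothing new forms between atoms that start apart, C4-C8 breaks, and everything else is a change of bond order around the ring.

Walk the ring as drawn. C4 is the carbonyl carbon, joined to the oxygen, to C1 and to C8. C1 bears a hydrogen and is double-bonded to C9. C9 carries the trifluoromethoxy group through that group's oxygen. C8 carries a hydrogen and the fluorine, and it closes the four-membered ring back to C4. So the reactant is a cyclobutenone with its two substituents on neighbouring ring carbons, and C8 is its stereocentre.

Now the bookkeeping, bond by bond. C4-C8 breaks, and with that the ring is gone. C4-C1 rises to a double bond. C4 keeps its double bond to oxygen as well, so it ends as the central carbon of a ketene. C1-C9 drops to a single bond. C9-C8 rises to a double bond, so C8 is no stereocentre in the product. Counting double bonds is a useful check: two in the reactant, three in the product. One ring bond is given up and one double bond is gained.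

No hydrogen moves: C1 and C8 keep theirs. Neither substituent leaves its carbon either, so the product is an open chain, a vinylketene with the trifluoromethoxy group on C9 and the fluorine on C8. All four changes belong to the same step.

So the thing to pin down for this ring opening is the height of its saddle point, and how far that height differs from one setting to the next. What are the values?

No structure was relaxed in a solvent: each number there rests on single points at the gas-phase geometries and is set against the gas phase; energies are electronic, at B3LYP-D3(BJ)/def2-SVP, the barrier counted from the minimum at the reactant end of the path; 0.5 kcal/mol or less counts as about the same.

In the calculation, this ring opening has a barrier of 30.5 kcal/mol in the gas phase.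

For acetonitrile, the conductor-like model raises the barrier by 2.0 kcal/mol; SMD raises it by 2.8 kcal/mol.

For toluene, the conductor-like model raises the barrier by 1.1 kcal/mol; SMD raises it by 1.8 kcal/mol.

In the conductor-like model the barrier comes out 0.9 kcal/mol higher in acetonitrile than in toluene.

By charge is meant the IAO charge.

The labelled atoms are the ring carbons C4, C1, C9 and C8 of the drawn reactant: C4-C8 breaks, C4-C1 rises to a double bond, C9-C8 rises to a double bond, and C1-C9 drops to a single bond.

At the transition state the labelled atoms bear about as much charge, signs aside, as at the reactant end of the path.

In every 100 steps computed alike whose labelled atoms bear about as much charge, signs aside, at the transition state, acetonitrile in the conductor-like model lowers the barrier in 51, raises it in 16 and leaves it about the same in 33: this step belongs to the 16 with the higher barrier; in SMD acetonitrile raises this step's barrier.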